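What has to happen to the bonds in `CC(C)O[CH2:9][CH2:8][Se@:1](C)=[O:7]>>CC(C)O[CH:9]=[CH2:8].C[Se:1][OH:7]`?

As drawn, from left to right, this step is a selenoxide syn elimination. H9-O7 has to form, while H9-C9 and C8-Se1 have to break. The reactant `CC(C)O[CH2:9][CH2:8][Se@:1](C)=[O:7]` is a chain: an isopropoxy group on C9, then C8, then Se1. C9 carries H9 and one further hydrogen, C8 is a methylene carbon, and Se1 bears a methyl group and a double bond to O7, with its configuration drawn as defined. H9 passes from C9 to O7. Se1 leaves C8, and C9-C8 rises to a double bond. One product, `[CH2:8]=[CH:9]OC(C)C`, is an enol ether, with the isopropoxy oxygen on C9 and C8 as the methylene end of the double bond. The other, `C[Se:1][OH:7]`, has Se1 singly bonded to O7, and O7 bears the former H9.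

One level serves throughout, B3LYP-D3(BJ)/def2-SVP, and the energies are electronic; nothing was optimised in a solvent model: the gas-phase geometries are kept, and the energy in such a model is computed on them as they are; as its zero a barrier has the reactant at its lowest located minimum. For this step the calculation gives a barrier of 25.3 kcal/mol in a conductor-like polarizable continuum model of acetonitrile and of 25.2 kcal/mol in the SMD (solvation model based on density) continuum model of acetonitrile; that makes a shift of -0.1 kcal/mol. Across the 148 steps counted in this class, the shift of the barrier has -0.4 kcal/mol as its median and -0.7 kcal/mol to -0.1 kcal/mol as the span of eight in ten; this step is one of the counted; it lies at the upper edge of that span. With a further step of the class in view, to get the barrier in the SMD model of acetonitrile, take 0.4 kcal/mol off the one in the conductor-like model of acetonitrile; the margin on that is 0.3 kcal/mol, the span's greatest distance from the median; what the margin covers is the shift's spread among the counted steps, not a model's error; at 0.3 kcal/mol the margin is over half of the median's 0.4 kcal/mol: the rule says which way the barrier shifts rather than how far. With this step's own numbers the rule reads 25.3 kcal/mol less 0.4 kcal/mol, or 24.9 kcal/mol; computed in the SMD model of acetonitrile, the barrier is 25.2 kcal/mol, a distance of 0.3 kcal/mol, inside the margin; the barrier in the conductor-like model of acetonitrile, left as it is, lies 0.1 kcal/mol from the value computed in the SMD model of acetonitrile: nearer than the rule's estimate. On the same geometries the more reliable ωB97M-V/def2-TZVP puts this step's gas-phase barrier 9.2 kcal/mol higher than B3LYP-D3(BJ)/def2-SVP does.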